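`C/[N:9]=[N+:2](\C)[N-:7]c1ccccc1.FC(F)(F)[C:6]#[CH:1]>>C[N:9]1[N:2](C)[N:7](c2ccccc2)[C:6](C(F)(F)F)=[CH:1]1`

`COC(=O)C[N-:7]/[N+:2](C)=[N:9]/C.FC(F)(F)[C:6]#[CH:1]>>COC(=O)C[N:7]1[N:2](C)[N:9](C)[CH:1]=[C:6]1C(F)(F)F`

The pair shown is made of two reactions of a single class: each time, from left to right as drawn, a 1,3-dipolar cycloaddition of an azimine to an alkyne.

The single change between the two reactions is the group on N7: a phenyl ring in the phenyl member, a (methoxycarbonyl)methyl group in the (methoxycarbonyl)methyl member. On the left-hand side of each reaction stand two molecules. One is an open chain of three nitrogen atoms, N9, N2 and N7, with a methyl group on N9 and another on N2, a double bond between N9 and N2, a formal positive charge on N2 and a formal negative charge on N7. The other is an alkyne whose triple bond joins C1, which bears a hydrogen, to C6, which bears a trifluoromethyl group. The right-hand side of each reaction is one molecule with no formal charges, built on a ring of five atoms in the sequence N9, N2, N7, C6, C1. Two bonds are new in both members: N9-C1 and N7-C6. No link between two atoms is gone. N9-N2 drops to a single bond, and C1-C6 is drawn double on the right-hand side. The changed group stands directly on N7, an atom of the new bond N7-C6, on both sides of each reaction. In the phenyl member, a ring carbon is the atom bonded to N7. In the (methoxycarbonyl)methyl member, a methylene carbon is bonded to N7, and the ester group is attached to this methylene carbon, further off from the atoms whose bonds change.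

Structures are not part of the comparison: reactants and products are those optimised at B3LYP-D3(BJ)/def2-SVP for both levels; lower means further towards the negative; at 1.0 kcal/mol or less apart, two reaction energies are too close to call; for both members the reaction energy is taken between the separate, relaxed molecules of the two sides, right-hand side less left-hand side; only the level changes; the reaction energies stay electronic and in the gas phase. At B3LYP-D3(BJ)/def2-SVP, -70.8 kcal/mol is computed as the reaction energy of the phenyl member, -62.7 kcal/mol as that of the (methoxycarbonyl)methyl member: a difference of 8.1 kcal/mol, and the phenyl member lies lower. Taken at B3LYP-D3(BJ)/def2-TZVP, the reaction energy is -59.8 kcal/mol in the phenyl member's case and -52.1 kcal/mol in the (methoxycarbonyl)methyl member's, so that the phenyl member lies 7.7 kcal/mol lower. On paper, the (methoxycarbonyl)methyl member's reaction forwards and the phenyl member's backwards add up to an exchange, whose energy is the (methoxycarbonyl)methyl member's reaction energy less the phenyl member's. Putting B3LYP-D3(BJ)/def2-TZVP in place of B3LYP-D3(BJ)/def2-SVP shifts the phenyl member's reaction energy by +11.0 kcal/mol and the (methoxycarbonyl)methyl member's by +10.6 kcal/mol; with its sign, the difference is +8.1 kcal/mol before and +7.7 kcal/mol after the change, 0.4 kcal/mol apart. From 390 reactions of this class 590 pairs were formed and counted: by size, reaction energies shift by 9.5 kcal/mol in the median and differences change by 1.1 kcal/mol; eight in ten differences change by no more than 1.8 kcal/mol; ranking is possible at B3LYP-D3(BJ)/def2-SVP for 463 pairs: at B3LYP-D3(BJ)/def2-TZVP the ranking comes out the same in 425, opposite in none, too close to call in 38; this pair was itself counted for the class. In the case of one more pair from this class, take the difference at B3LYP-D3(BJ)/def2-TZVP to be its value at B3LYP-D3(BJ)/def2-SVP: within 1.8 kcal/mol of that value eight times out of ten; the lower member stays the lower in 425 of 463 pairs that can be ranked; single reaction energies are shifted at least twice as much, 9.5 kcal/mol against 1.1 kcal/mol in the median; the 1.8 kcal/mol reflects how the differences scatter, not how accurate either level is. This pair: a change of 0.4 kcal/mol in the difference, within the 1.8 kcal/mol that covers eight pairs in ten; at B3LYP-D3(BJ)/def2-SVP as at B3LYP-D3(BJ)/def2-TZVP, the lower reaction energy belongs to the phenyl member.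

How often such an estimate holds was counted on some computed cases of the class; for further cases it may hold less often.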